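Exam question: for the step `Fc1c(F)c(F)c([C:1]#[N+:3][S-:9])c(F)c1F.FC(F)(F)[C:2]#[CH:7]>>Fc1c(F)c(F)c(-[c:1]2[n:3][s:9][cH:7][c:2]2C(F)(F)F)c(F)c1F`, follow the atoms from the reactant end to the product end of the path, and state where the transition state lies, what barrier the step has and how the bonds change along the way.

Answer: two bonds have to be made, C1-C2 and S9-C7, and no bond has to be broken outright. The drawn structures show which atoms these are. In `Fc1c(F)c(F)c([C:1]#[N+:3][S-:9])c(F)c1F`, C1 carries the pentafluorophenyl group and is joined by a triple bond to N3. N3 bears a formal positive charge, and S9, bound to N3, bears a formal negative charge at the end of the chain. In `[CH:7]#[C:2]C(F)(F)F`, C2 carries the trifluoromethyl group and is joined by a triple bond to C7, which carries the one hydrogen. The new link C1-C2 joins the carbon bearing the aryl group to the carbon bearing the trifluoromethyl group, and the new link S9-C7 joins the sulfur end of the chain to the carbon bearing the hydrogen. The chain of three atoms and the pair of alkyne carbons are then closed into one loop. In `Fc1c(F)c(F)c(-[c:1]2[n:3][s:9][cH:7][c:2]2C(F)(F)F)c(F)c1F` the drawn ring is five-membered, with one nitrogen, one sulfur and three carbons, and the aryl and trifluoromethyl groups stand on neighbouring ring carbons. C1-N3 and C2-C7 stay on as bonds of that ring: each is drawn as a triple bond on the left and as a ring bond on the right.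

As drawn, from left to right, this step is a 1,3-dipolar cycloaddition of a nitrile sulfide to an alkyne.

That leaves three things open. Where on the path does the transition state lie, and how high is it? In how many stages do the bonds change? At what point of the path is each of the two new bonds half changed?

For the numbers, the level is B3LYP-D3(BJ)/def2-SVP in the gas phase and the energies are given in electronic energy, unless something else is named; a barrier is counted from the complex of the two partners. In the same way, the charges are IAO charges and the bond orders are of Wiberg's kind, in the IAO basis.

The atoms to watch are the two pairs that have to bond, C1 with C2 and S9 with C7. 25% into the stretch of the path in which the bonds change, the electronic energy at B3LYP-D3(BJ)/def2-SVP in the gas phase stands at 11.4 kcal/mol above the complex of the two partners; C1-C2 is 2.40 Å long (bond order 0.19), S9-C7 is 2.64 Å long (0.26).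

The transition state is the next thing to place on the path. The transition state comes at 25% of the stretch of the path in which the bonds change. Judged by how far the bond changes have come, the transition state is early.

Its height comes next. The step has a barrier of 11.4 kcal/mol in electronic energy above the complex of the two partners at B3LYP-D3(BJ)/def2-SVP in the gas phase. Beside it stands a barrier of 12.8 kcal/mol in electronic energy above the complex of the two partners at ωB97M-V/def2-TZVP//B3LYP-D3(BJ)/def2-SVP in the gas phase.

Now the course of the bond changes. Along the path the bonds change in one stage. For each new bond, the place to look is the midpoint of its change. C1-C2 is half changed at 51% of the stretch of the path in which the bonds change. S9-C7 is half changed at 50% of that stretch.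

Then take the same two atom pairs once more, at the close of the stretch. 99% into the stretch of the path in which the bonds change, the electronic energy at B3LYP-D3(BJ)/def2-SVP in the gas phase stands at 62.6 kcal/mol below the complex of the two partners; C1-C2 is 1.48 Å long (bond order 1.16), S9-C7 is 1.83 Å long (1.16).

At 99% of that stretch the path is not yet at its end: the energy there lies 14.0 kcal/mol above the minimum at the product end of the path. The step has a -76.6 kcal/mol reaction energy in electronic energy between the minima at the two ends of the path at B3LYP-D3(BJ)/def2-SVP in the gas phase. This step's reaction energy is better taken from ωB97M-V/def2-TZVP, which on the same geometries gives -87.5 kcal/mol.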